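Two groups sit on the ring of the reactant, one on a nitrogen and one on the carbon, in the labelled reaction `CC(C)[n:1]1[n:4][n:3][c:9](C(F)(F)F)[n:8]1>>CC(C)[N-:1][N+:8]#[C:9]C(F)(F)F.[N:4]#[N:3]`. The step drawn here, read from left to right, is a loss of dinitrogen from a 2,5-disubstituted tetrazole to a nitrile imine.

The reactant `CC(C)[n:1]1[n:4][n:3][c:9](C(F)(F)F)[n:8]1` has a five-membered ring of four nitrogens and one carbon. Its atoms run N1, N4, N3, C9, N8 and close back on N1. The isopropyl group stands on N1, joined through its methine carbon, and the ring neighbours of N1 are N4 and N8. The trifluoromethyl group stands on C9, whose ring neighbours are N3 and N8. The ring atoms N4, N3 and N8 carry no substituent. The two atoms that bear groups, N1 and C9, are linked on one side through N8 alone and on the other side through N4 and N3. The reactant is drawn with no formal charge on any atom.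

Two bonds of the ring break: C9-N3 and N1-N4. These two bonds stand on either side of the pair N4 and N3, so that pair separates from the ring as one fragment, the dinitrogen molecule `[N:4]#[N:3]`, with N4-N3 drawn as a triple bond. The atoms N1, N8 and C9 remain one open chain in that order, and no ring is left in either product. This chain is `CC(C)[N-:1][N+:8]#[C:9]C(F)(F)F`. What is new in it is the triple bond drawn for C9-N8, the positive formal charge on N8 and the negative formal charge on N1, which keeps its isopropyl group. The two formal charges cancel, and C9 keeps its trifluoromethyl group.

Counted from the minimum at the reactant end of the path; in this class one molecule passes through the saddle point; all at B3LYP-D3(BJ)/def2-SVP, geometries and harmonic frequencies too, as an ideal gas at 298.15 K and 1 atm. The Gibbs free energy of activation is the electronic barrier plus the changes in zero-point energy and thermal enthalpy, plus the entropy term, which is minus the temperature times the change in entropy. In electronic energy 45.7 kcal/mol, in free energy 41.9 kcal/mol: this reaction's correction comes to -3.8 kcal/mol. The entropy term alone comes to -0.8 kcal/mol: a single molecule keeps its translation and nearly all its rotation on the way to the saddle point. Over 56 counted reactions of the class: a median of -4.3 kcal/mol, -4.9 kcal/mol to -3.9 kcal/mol for four in five; here it lies over that range. What to try on a further reaction of the class: take off 4.3 kcal/mol, allow a margin of 0.6 kcal/mol; at least four cases in five stayed inside that. 45.7 kcal/mol less 4.3 kcal/mol leaves 41.4 kcal/mol; computed: 41.9 kcal/mol; the gap, 0.5 kcal/mol, lies inside the margin; the margin is the longer of that range's two sides from the median, so a reaction beyond the end nearer the median can still lie inside it.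

How often such an estimate holds was counted on some computed cases of the class; for further cases it may hold less often.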